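`CCOC(=O)/[C:1]([CH:6]=[CH2:5])=[CH:10]/[CH:4]=[CH:3]\[CH3:11]>>CCOC(=O)[C:1](=[CH:6]/[CH3:5])/[CH:10]=[CH:4]\[CH:3]=[CH2:11]`

`N#Cc1cccc(/[C:1]([CH:6]=[CH2:5])=[CH:10]/[CH:4]=[CH:3]\[CH3:11])c1>>N#Cc1cccc([C:1](=[CH:6]/[CH3:5])/[CH:10]=[CH:4]\[CH:3]=[CH2:11])c1`

Read from left to right, both reactions drawn here are of one class: each is a [1,7]-sigmatropic hydrogen shift.

A single group separates the two structures: on C1 the ethoxycarbonyl member carries an ester group, and the 3-cyanophenyl member carries a benzene ring with a cyano group meta to the point of attachment. Everything else in the two reactants is the same. Each is an open-chain conjugated triene of seven carbons in the sequence C5, C6, C1, C10, C4, C3, C11, with double bonds at C6-C5, C10-C1 and C3-C4, a terminal methylene at C5 and a methyl group at C11.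

In both members H11, one of the three hydrogens of that methyl group, passes from one end of the chain to the other: H11-C11 breaks and H11-C5 forms in the same step. The double bonds of the chain shift with it. C11-C3, C4-C10 and C1-C6 each rise to a double bond. C3-C4, C10-C1 and C6-C5 each drop to a single bond.

C1, the atom bearing the changed group, makes no bond to H11 at either end of the reaction: it is next to C6, two bonds from C5 and four bonds from C11.

Each product is again a conjugated triene on the same seven carbons, now with the methyl group at C5 and the terminal methylene at C11.

The energies at both levels rest on the geometries optimised at B3LYP-D3(BJ)/def2-SVP; two barriers that lie 1.0 kcal/mol or less apart count as too close to call; electronic energy and the gas phase apply to every barrier here; the zero of both barriers is the reactant at its lowest located minimum. The ethoxycarbonyl member's barrier stands at 24.3 kcal/mol and the 3-cyanophenyl member's at 26.1 kcal/mol at M06-2X/def2-TZVP; the gap is 1.8 kcal/mol, and the lower barrier is the ethoxycarbonyl member's. At ωB97M-V/def2-TZVP the barrier is 25.8 kcal/mol for the ethoxycarbonyl member and 27.7 kcal/mol for the 3-cyanophenyl member, a gap of 1.9 kcal/mol with the ethoxycarbonyl member as the lower. Going from M06-2X/def2-TZVP to ωB97M-V/def2-TZVP, the barrier of the ethoxycarbonyl member moves by +1.5 kcal/mol, that of the 3-cyanophenyl member by +1.6 kcal/mol; with its sign, as the 3-cyanophenyl member's barrier less the ethoxycarbonyl member's, the gap reads +1.8 kcal/mol and then +1.9 kcal/mol: a move of 0.1 kcal/mol. For the 164 pairs counted in this class, which 66 reactions make up, the same change of level moves a barrier by 1.4 kcal/mol in the median and a pair's gap by 0.2 kcal/mol, sizes without sign; eight of ten gaps move by 0.4 kcal/mol or less; among the 97 pairs with a called gap at M06-2X/def2-TZVP the order is the same at ωB97M-V/def2-TZVP for 87, the other way round for none and too close to call for 10; this pair is among those counted. With a further pair of the class in view, carry the gap over from M06-2X/def2-TZVP to ωB97M-V/def2-TZVP unchanged and allow 0.4 kcal/mol, which covers eight cases of ten; a single barrier is another matter: its median move, 1.4 kcal/mol, is at least twice the gap's, 0.2 kcal/mol; the 0.4 kcal/mol comes from the spread of the gaps' moves and says nothing of the error of either level. The gap of this pair moves by 0.1 kcal/mol, which lies within the 0.4 kcal/mol that covers eight cases of ten; the ethoxycarbonyl member has the lower barrier at M06-2X/def2-TZVP and at ωB97M-V/def2-TZVP alike: the order holds.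

How often such an estimate holds was counted on some computed cases of the class; for further cases it may hold less often.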